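`C[Se][C@H]1C[C@:1]2(C)[N:8]=[CH:2][C@H:7]1[N:5]=[N:9]2`

Look at two bonds, C1-N9 and N5-C7, in the reaction as drawn: `C[Se][C@H]1C[C@:1]2(C)[N:8]=[CH:2][C@H:7]1[N:5]=[N:9]2>>C[Se][C@H]1C[C:1](C)=[N:8][CH:2]=[CH:7]1.[N:5]#[N:9]`. As drawn, from left to right, this step is a retro-Diels-Alder loss of dinitrogen from the bicyclic adduct of an azine and an alkene. What do you have on the left? You have one bicyclic molecule, `C[Se][C@H]1C[C@:1]2(C)[N:8]=[CH:2][C@H:7]1[N:5]=[N:9]2`, with C1 and C7 as its bridgeheads. Three bridges of two atoms join them: N9 with N5, N8 with C2, and a methylene with a carbon that bears the methylselanyl group. What do you have on the right? You have two molecules: dinitrogen, `[N:5]#[N:9]`, and a six-membered ring with one nitrogen, `C[Se][C@@H]1[CH:7]=[CH:2][N:8]=[C:1](C)C1`. That ring runs through C1, N8, C2 and C7, then the carbon with the methylselanyl group, then the methylene. Which bonds are gone? C1-N9 breaks and N5-C7 breaks. Which are new? No pair of atoms unbonded on the left is joined on the right; what is new lies in the drawn bond orders. C1-N8 rises to a double bond, C7-C2 rises to a double bond, C2-N8 drops to a single bond, and N9-N5 rises to a triple bond. And what do the reacting atoms carry? C1 carries a methyl group and is bonded to the methylene. C7 and C2 each carry a hydrogen. C7 is also bonded to the carbon with the methylselanyl group. The energies are electronic, in the gas phase; by reaction energy is meant the difference between the separate, relaxed molecules of the two sides; the geometries come from B3LYP-D3(BJ)/def2-SVP and stay the same at both levels. This step's reaction energy is -35.9 kcal/mol at B3LYP-D3(BJ)/def2-SVP and -41.9 kcal/mol at B3LYP-D3(BJ)/def2-TZVP: the reaction energy shifts by -6.0 kcal/mol. Within the class, over 538 counted steps, the median shift is -5.9 kcal/mol, with eight of ten between -6.4 kcal/mol and -5.3 kcal/mol; this step is among those counted and lies inside that span. On a further step of the class, the reaction energy at B3LYP-D3(BJ)/def2-TZVP is estimated as the one at B3LYP-D3(BJ)/def2-SVP less 5.9 kcal/mol, with a margin of 0.6 kcal/mol (how far that span reaches from its median); it is the shift's spread that the margin measures: how near either level comes to the true value is another matter. This step by the rule: -35.9 kcal/mol less 5.9 kcal/mol comes to -41.8 kcal/mol; the value computed at B3LYP-D3(BJ)/def2-TZVP is -41.9 kcal/mol, a gap of 0.1 kcal/mol, inside the margin.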